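A: Start from `CO[C:6](=[CH2:4])[O:5][CH2:3]/[CH:8]=[CH:2]/Br`. C6 carries a methoxy group and the methylene end C4, and through O5 it is tied to the allyl part C3, C8, C2. C2 bears the bromine.
B: Which bonds must change to reach `CO[C:6]([CH2:4][C@@H:2](Br)[CH:8]=[CH2:3])=[O:5]`?
A: C4-C2 forms and O5-C3 breaks. C6-O5 rises to a double bond and C3-C8 rises to a double bond. C4-C6 drops to a single bond and C8-C2 drops to a single bond. The reacting atoms form a ring of six atoms at the transition state, a chair.
B: What would one say about the energies from the structures alone?
A: The forecaster reasoned that trading the double bond between carbons for the carbonyl group of an ester should release energy. It thought that the exchange of one allylic double bond for another would be roughly neutral. The forecaster argued that the methoxy group should help C4 attack C2, and that the bromine should assist the new bond. It expected a step that would run near room temperature.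
B: Then fix the convention.
A: Here energies are given in electronic energy at ωB97M-V/def2-TZVP//B3LYP-D3(BJ)/def2-SVP in the gas phase, unless something else is named, and a barrier is counted from the reactant at its lowest located minimum. For the chair saddle point the calculation finds a barrier in electronic energy above the reactant at its lowest located minimum at ωB97M-V/def2-TZVP//B3LYP-D3(BJ)/def2-SVP in the gas phase that comes to 25.7 kcal/mol.
B: And the estimate?
A: On the height of the climb, the blind forecast of 25.0 kcal/mol for the barrier in electronic energy above the reactant at its lowest located minimum at ωB97M-V/def2-TZVP//B3LYP-D3(BJ)/def2-SVP in the gas phase lies 0.7 kcal/mol under the calculated value and counts as a hit.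
B: The other side of the step?
A: The blind forecast of -21.0 kcal/mol for the reaction energy in electronic energy between the separate, relaxed molecules of the two sides at ωB97M-V/def2-TZVP//B3LYP-D3(BJ)/def2-SVP in the gas phase lies 16.6 kcal/mol over the calculated value.
B: How does the barrier look in the other kinds of energy?
A: With zero-point energy included, the same saddle point has a barrier in electronic energy with zero-point energy above the reactant at its lowest located minimum at ωB97M-V/def2-TZVP//B3LYP-D3(BJ)/def2-SVP in the gas phase that comes to 24.3 kcal/mol. Next comes a barrier in enthalpy above the reactant at its lowest located minimum at ωB97M-V/def2-TZVP//B3LYP-D3(BJ)/def2-SVP in the gas phase that comes to 24.0 kcal/mol. The harmonic treatment yields a barrier in free energy (harmonic, 1 atm) above the reactant at its lowest located minimum at ωB97M-V/def2-TZVP//B3LYP-D3(BJ)/def2-SVP in the gas phase that comes to 25.3 kcal/mol.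
B: What is the treatment of low modes after Grimme?
A: Each vibration's entropy is placed between that of a harmonic oscillator and that of a free rotor, closer to the rotor the softer the vibration, while zero-point energy and enthalpy stay harmonic.
B: And with it?
A: At the molar standard state one obtains a barrier in free energy (low modes after Grimme, 1 M) above the reactant at its lowest located minimum at ωB97M-V/def2-TZVP//B3LYP-D3(BJ)/def2-SVP in the gas phase that comes to 24.8 kcal/mol.
B: Now other levels on the same geometries.
A: Keeping the structures of the saddle point and of the minima on both sides as B3LYP-D3(BJ)/def2-SVP gave them, the barrier in electronic energy above the reactant at its lowest located minimum in the gas phase is 20.9 kcal/mol at B3LYP-D3(BJ)/def2-SVP, 21.5 kcal/mol at B3LYP/6-31G(d), 19.0 kcal/mol at B3LYP-D3(BJ)/6-31G(d), 22.2 kcal/mol at PBE0-D3(BJ)/def2-TZVP and 25.7 kcal/mol at ωB97M-V/def2-TZVP.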